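`CC[B:7](CC)[CH2:6]/[CH:8]=[CH:4]/Cl>>CC[B:7](CC)[C@H:4](Cl)[CH:8]=[CH2:6]`

`CC[B:7](CC)[CH2:6]/[CH:8]=[CH:4]/c1ccoc1>>CC[B:7](CC)[C@@H:4](c1ccoc1)[CH:8]=[CH2:6]`

Each of the two reactions drawn here, read from left to right, is a 1,3-borotropic shift of an allylboron compound.

The single change between the two structures is the group on C4: a chlorine atom in the chloro member, a 3-furyl group in the 3-furyl member. That group is a five-membered ring holding one oxygen atom, bound to C4 through a ring carbon. In each reactant, B7 carries two ethyl groups and the methylene carbon C6; C6 is joined to C8, and C8 is double-bonded to C4, which bears one hydrogen and the varied group. The same bonds change in both members. B7-C4 forms and B7-C6 breaks. C6-C8 rises to a double bond, and C8-C4 drops to a single bond. The two ethyl groups stay on B7. The varied group sits directly on a reacting atom: C4 is the carbon that gains the new bond to B7. Each product is again an allylboron compound, with C4 now bearing B7, one hydrogen, the varied group and C8. In the product, C8 and C6 make up a terminal vinyl group, and C4 is a stereocentre, drawn with a defined configuration.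

No lower barrier is named where the two lie within 1.0 kcal/mol; the two barriers have the same kind of zero: the reactant at its lowest located minimum; one set of geometries, from the gas phase, serves both media; every barrier below is an electronic energy at B3LYP-D3(BJ)/def2-SVP. In the gas phase, the chloro member has a barrier of 15.1 kcal/mol and the 3-furyl member one of 16.4 kcal/mol; between the two lies a gap of 1.3 kcal/mol, the chloro member being the lower. The chloro member's barrier stands at 14.9 kcal/mol and the 3-furyl member's at 16.0 kcal/mol in a conductor-like polarizable continuum model of acetonitrile, a gap of 1.1 kcal/mol with the chloro member as the lower. The chloro member's barrier moves by -0.2 kcal/mol from the gas phase to the conductor-like model of acetonitrile, the 3-furyl member's by -0.4 kcal/mol; with its sign, as the 3-furyl member's barrier less the chloro member's, the gap reads +1.3 kcal/mol and then +1.1 kcal/mol: a move of 0.2 kcal/mol. Over 130 counted pairs, made of 95 reactions of this class, the sizes of the moves have these medians: 2.6 kcal/mol for a barrier, 0.3 kcal/mol for a gap; for eight of ten gaps the move is 0.5 kcal/mol or less; of the 88 pairs whose gap is called in the gas phase, the order in the conductor-like model of acetonitrile is the same in 82, the reverse in none and too close to call in 6; the count takes in this pair too. As for a further pair of this class, what the gap is in the gas phase serves as the estimate in the conductor-like model of acetonitrile, and eight of ten stay within 0.5 kcal/mol of that; the barriers themselves move at least twice as far: 2.6 kcal/mol in the median against 0.3 kcal/mol; these numbers leave aside how near the continuum model comes to the truth. For this pair the gap's move is 0.2 kcal/mol: within the 0.5 kcal/mol that covers eight cases of ten; the order of the two holds, with the chloro member the lower in the gas phase as in the conductor-like model of acetonitrile.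

How often such an estimate holds was counted on some computed cases of the class; for further cases it may hold less often.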